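Here is the whole step, from the two partners to the ion pair: `Nc1ncc([C:7](CCNC(=O)c2cc(Br)c[nH]2)=[O:5])[nH]1.[FeH2:8]<-1<-2(<-[C-]#[O+])<-[P:2](C)(C)CC[NH:9]1CC[P:4]2(C)C>>[FeH+:8]<-1<-2(<-[C-]#[O+])<-[P:4](C)(C)CC[NH:9]2CC[P:2]1(C)C.Nc1ncc([C@H:7](CCNC(=O)c2cc(Br)c[nH]2)[O-:5])[nH]1`. Start at the far end of the substrate, at the bromine on the pyrrole ring. That ring has a nitrogen with a hydrogen on it, and the ring carbon next to that nitrogen carries an amide. From the amide nitrogen, two methylene groups lead to the ketone, where C7 holds O5 by a double bond. The other side of C7 is an imidazole ring with an amino group on it, and the substrate ends there. Now step across to the second molecule and go to its centre, Fe8. Two hydrogens sit on the iron, H8a and H8b, and N9 carries H9 while also being bonded to Fe8. At the start the two drawn molecules make up a single complex. The neural network potential OrbMol v2 supplied structures and energies. At the start Fe8 bears carbon monoxide and an amine pincer with two dimethylphosphino arms. An arrow in the drawing is a bond whose two electrons come from the ligand. The drawing shows a hydride transfer from iron to a carbonyl carbon, which gives an ion pair. In the drawing C7-H8a forms, and Fe8-H8a breaks. This is a single step of the cycle, from a complex taken as formed.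

The drawing leaves a few things open. How far has H8a got between Fe8 and C7 at the top of the climb? Is H9 already reaching for O5 there, or still sitting on N9? Does the rest of the iron's shell hold together while H8a leaves? And once the step is over, is H8a truly gone from the iron?

Take the shape first. Bond lengths at the start and the end are left out, as too few were checked. Now for H8a itself. C7-H8a is 1.63 Å in the transition state, and at the transition state Fe8-H8a is 1.64 Å. The second question has its answer in these lengths. At the transition state O5···H9 comes to 1.77 Å, and at the saddle point N9-H9 reads 1.03 Å. O5-C7 comes to 1.25 Å in the transition structure. The third question comes next. At the saddle point Fe8-H8b stands at 1.53 Å. Fe8-N9 is 2.06 Å in the transition state, and at the saddle point Fe8-P2 is 2.17 Å. Fe8-P4 is 2.20 Å at the saddle. The last question belongs to the final form. At the end H8a still bridges to Fe8, a contact that is not drawn. H9 stays on N9, and at the end it holds O5 in an ion pair, and its own move was not followed.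

That settles the shape, and the energies remain. All three points were computed with paired spins, as a singlet. OrbMol v2 imitates ωB97M-V/def2-TZVPD; a small network taught at this level on like steps corrected the electronic energies. Zero-point energy is not part of the electronic energies, and a hydrogen moves in this step. Barriers count from the starting form, as gas-phase electronic energy. The step asks for a climb of 8.8 kcal/mol to the saddle point. Only one starting arrangement and conformer of the partners was followed. Counted from the start, the final form is 5.0 kcal/mol higher. The note ends on 3.8 kcal/mol for the reverse step.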